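Look first at the groups around the labelled atoms in `c1(N(C[CH:9]=[CH2:7])C(=O)c2cccc(C(F)(F)F)c2)ccc(Cl)c([c:8]1)C#Cc1nn(c2c1c(ncn2)N)C1CCN(C)CC1>>C(N1c2ccc(c(C#Cc3nn(c4c3c(ncn4)N)C3CCN(C)CC3)[c:8]2[CH2:7][CH:9]C1)Cl)(=O)c1cccc(c1)C(F)(F)F`. C8 is the ring carbon that carries the open valence of the reactant. One ring neighbour of C8 bears the alkynyl arm; the other bears the amide nitrogen. That nitrogen also carries the trifluoromethyl-substituted benzoyl group and the allyl group, whose inner carbon C9 is double-bonded to the terminal carbon C7. The chlorine stands on the ring carbon next to the alkynyl arm.

The change drawn is a closure of a six-membered ring by an aryl radical onto an allyl group.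

Which bonds change? C7-C8 is the new bond, and C7-C9 turns into a single bond. No bond breaks as drawn. C8 bonds to the terminal carbon C7, and C9 joins the new ring as well. In the product the open valence stands on C9.

How long are these two bonds at the transition state, and how much of the double bond's length remains there? The allyl group in the reactant gives the reference, with C7-C9 measuring 1.32 Å at the start of the path. The transition state shows C7-C9 of length 1.34 Å at the transition state beside C7-C8 at 2.36 Å at the saddle point. The product has C7-C8 measuring 1.51 Å in the path's last minimum and a C7-C9 distance of 1.49 Å at the path's product end.

What is the barrier, and where does the step finish? For the energies, barriers count from the minimum on the reactant side, as gas-phase free energy (298 K, 1 atm, Grimme's treatment of low modes). The neural network potential OrbMol v2 produced the geometries and energies. In the calculation the ring closure has a 4.2 kcal/mol barrier. The step comes with a reaction energy of -39.5 kcal/mol, between the minima at either end. One initial conformer underlies the barrier. The potential was trained to match ωB97M-V with def2-TZVPD.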